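`CS[C@@H]1C[C@:9]2(C)[N:6]=[CH:2][C@H:1]1[N:8]=[N:4]2`

In the drawn reactant, C9 is a quaternary carbon: it carries a methyl group and is bonded to N6, to N4 and to a ring methylene carbon. C1 carries one hydrogen and is bonded to C2, to N8 and to the ring carbon that bears the methylthio group. C2 also carries one hydrogen, and it sits between C1 and N6, joined to N6 by a double bond. N4 and N8 are joined by a double bond of their own. N4 is attached to C9 and N8 to C1, so each bridgehead carries one nitrogen of the pair. The skeleton is bicyclic, and its main ring is six-membered.

The step as drawn is `CS[C@@H]1C[C@:9]2(C)[N:6]=[CH:2][C@H:1]1[N:8]=[N:4]2>>CS[C@@H]1C[C:9](C)=[N:6][CH:2]=[CH:1]1.[N:8]#[N:4]`.

As drawn, from left to right, this step is a retro-Diels-Alder loss of dinitrogen from the bicyclic adduct of an azine and an alkene.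

Reading the two sides against each other, C9-N4 and N8-C1 break, and N4 and N8 leave as dinitrogen. In the ring left behind, C9-N6 rises to a double bond, C1-C2 rises to a double bond and C2-N6 drops to a single bond; in the departing pair, N4-N8 rises to a triple bond. The methyl group and the methylthio group stay attached to the same ring atoms in both drawings.

How do the two breaking bonds share the work, how high is the barrier and where does the saddle lie? The forecaster argued that the two breaking bonds would be unequal. It reasoned, mistakenly, that the lone pair on N6 would soothe C9 directly as C9-N4 lengthened; that lone pair lies in the plane of the imine, and it is the C2-N6 π bond that lines up with the breaking bond. On that mistaken premise, it thought that the lone pair's help would already be building the double bond between C9 and N6. The forecaster reasoned that C1 would find help only through C2, one atom further along. The carbon bearing the thioether group was thought to do little for C1. The forecaster concluded that C9-N4 would stretch ahead and that N8-C1 would come after it. It expected all of this to happen in a single stage through one saddle. The forecaster reasoned that two single bonds would have to weaken before free dinitrogen paid anything back. It judged that the bridged bicycle and the placing of N6 would lower that cost. It expected a central transition state because the pull toward products should be strong once both bonds were well stretched. Both bonds should then be partially broken, with neither gone.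

Following the path from the reactant end calls for two conventions. Barriers are counted from the minimum at the reactant end of the path; unless something else is named they are given in electronic energy, in the gas phase, at B3LYP-D3(BJ)/def2-SVP. The charges are IAO charges and the bond orders are of Wiberg's kind, in the IAO basis.

Where along the path does the saddle stand? The transition state comes at 25% of the stretch of the path in which the bonds change.

The molecule at that saddle is best read at the two carbon-nitrogen bonds that hold the nitrogen pair on the ring. At 25% of the stretch of the path in which the bonds change the electronic energy at B3LYP-D3(BJ)/def2-SVP in the gas phase is 5.9 kcal/mol above the minimum at the reactant end of the path, with C9-N4 at 1.79 Å (bond order 0.59), N8-C1 at 1.83 Å (0.58).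

The blind forecast that the transition state would be central does not hold: judged by how far the bond changes have come, the transition state is early.

The climb to the saddle comes out as a barrier in electronic energy above the minimum at the reactant end of the path at B3LYP-D3(BJ)/def2-SVP in the gas phase that comes to 5.9 kcal/mol. Beside it stands a barrier in electronic energy above the minimum at the reactant end of the path at ωB97M-V/def2-TZVP//B3LYP-D3(BJ)/def2-SVP in the gas phase that comes to 9.3 kcal/mol. As for the height, the blind forecast of 28.0 kcal/mol for the barrier in electronic energy above the minimum at the reactant end of the path at B3LYP-D3(BJ)/def2-SVP in the gas phase was 22.1 kcal/mol too high.

Do C9-N4 and N8-C1 change one after the other, or within the same stretch? At the transition state, N8-C1 and C9-N4 are about equally far along. C9-N4 reaches half of its change at 34% of the stretch of the path in which the bonds change. N8-C1 reaches half of its change at 33% of that stretch.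

The blind forecast that C9-N4 would change before N8-C1 along the path does not hold: along the path N8-C1 and C9-N4 change together.

The form of the path remains. The forecast that the path would run in one stage holds: along the path the bonds change in one stage.

Past the saddle, the place to look is again the gap between the nitrogen pair and the two ring carbons. At 96% of the stretch of the path in which the bonds change the electronic energy at B3LYP-D3(BJ)/def2-SVP in the gas phase is 23.0 kcal/mol below the minimum at the reactant end of the path, with C9-N4 at 2.46 Å (bond order 0.05), N8-C1 at 2.51 Å (0.05).

At 96% of that stretch the path is not yet at its end: the energy there lies 15.0 kcal/mol above the minimum at the product end of the path. The calculation gives a -38.0 kcal/mol reaction energy in electronic energy between the minima at the two ends of the path at B3LYP-D3(BJ)/def2-SVP in the gas phase.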